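I start with what the forecaster had in front of it. It saw the structures and the bonds that change. It saw the level and the medium. It saw no number of the calculation. I take the same drawing and read it slowly: `Clc1ccc([CH:5]=[N+:8]=[N-:2])cc1.C/[CH:7]=[CH:4]/C=O>>C[C@@H:7]1[C@H:5](c2ccc(Cl)cc2)[N:8]=[N:2][C@H:4]1C=O`.

As drawn, from left to right, this step is a 1,3-dipolar cycloaddition of a diazo compound to an alkene.

Partner A is `[N-:2]=[N+:8]=[CH:5]c1ccc(Cl)cc1`, which bears N2, C5 and N8, and partner B is `C/[CH:7]=[CH:4]/C=O`, which bears C4 and C7.

I go through the atoms one at a time. C5 carries a hydrogen and a para-chlorophenyl ring. N8 sits between C5 and N2, with a formal positive charge on N8 and a formal negative charge on N2. C7 carries the methyl group. C4 carries the aldehyde group. Two bonds form, C5-C7 and N2-C4. C5-N8 drops to a single bond. C7-C4 drops to a single bond. The product is a ring of five atoms: C7, C5, N8, N2 and C4. That settles the drawing, and I commit to it.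

Now the forecaster's reasoning. It reasoned that C5 would carry the nucleophilic character of the dipole. It argued that the aldehyde would polarise partner B and leave C7 as the electron-poor terminus. The forecaster concluded that the filled orbital on C5 would meet the empty orbital on C7. The forecaster inferred that C5-C7 should be clearly shorter than N2-C4 at the transition state. It judged that the step would be strongly exothermic and that the bonds would still be long, so the transition state should be early. The forecaster reasoned that joining two molecules would cost entropy on top of a modest electronic barrier. It guessed a free energy barrier from those two terms.

Now I turn to the calculation. At the transition state the shape is s-cis: the oxygen of the carbonyl group on C4 lies on the same side of its bond to C4 as the double bond C7-C4. The path has a single stage. The saddle point carries a single imaginary frequency of 405i cm-1.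

I take the carbon-carbon contact next. The optimised structure has C5-C7 measuring 2.11 Å at the transition state. The forecast of 2.22 Å for C5-C7 proved 0.11 Å too long, which counts as a hit. For scale, the path ends with C5-C7 measuring 1.55 Å at the product end of the path.

Then I go to the contact between nitrogen and carbon. The same structure has N2-C4 measuring 2.40 Å at the transition state. On this distance, the forecast of 2.60 Å for N2-C4 proved 0.20 Å too long. The path ends with N2-C4 measuring 1.51 Å at the product end of the path.

Distances alone leave me short of a measure of progress, so I bring in electron counts. Charges are IAO charges and bond orders are Wiberg bond orders in the IAO basis, at B3LYP-D3(BJ)/def2-SVP. How far have the new bonds come? The saddle point has a bond order of 0.42 for C5-C7 at the transition state and a bond order of 0.24 for N2-C4. Among the bonds already present, it has a bond order of 1.19 for C5-N8, a bond order of 1.42 for C7-C4 and a bond order of 2.32 for N2-N8. C5-C7 has covered 44% of the way to its product bond order, and N2-C4 has covered 25% of the way to its product bond order. On average the two forming bonds stand at 35% of their change in bond order. The blind forecast that the transition state would be early holds: the saddle point is early.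

What moves along the mode itself? C5-C7 makes up 68% of the stretching of the two forming bonds in the imaginary mode, and N2-C4 makes up 32% of the stretching of the two forming bonds in the imaginary mode.

Next I follow the charge. Partner A has given up 0.16 e of charge at the transition state, and partner B has taken up 0.16 e of charge at the transition state. I check one atom at both ends of that comparison. The reactant end has C5 with a charge of -0.22 e at the reactant end of the path, and the saddle point has C5 with a charge of -0.11 e at the transition state.

Now for the energies. What follows is free energy (low modes after Grimme, 1 atm) at ωB97M-V/def2-TZVP on geometries from B3LYP-D3(BJ)/def2-SVP in the gas phase, with each barrier counted from the separated molecules, wherever nothing else is named. Which pair of frontier orbitals stands closer? The gap from the HOMO of partner B to the LUMO of partner A at B3LYP-D3(BJ)/def2-SVP, 5.1 eV, is larger than the gap from the HOMO of partner A to the LUMO of partner B at B3LYP-D3(BJ)/def2-SVP, 3.9 eV.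

What does it cost to bend the two partners into shape, and what comes back? The 19.3 kcal/mol of electronic energy to distort partner A, the 11.6 kcal/mol of electronic energy to distort partner B and the electronic interaction energy of -22.8 kcal/mol between them add up to the barrier of 8.1 kcal/mol in electronic energy above the separated molecules at B3LYP-D3(BJ)/def2-SVP in the gas phase.

I want the whole step in view before the climb. From end to end it comes out as a -11.7 kcal/mol reaction energy between the separate, relaxed molecules of the two sides, in free energy (low modes after Grimme, 1 atm) at ωB97M-V/def2-TZVP//B3LYP-D3(BJ)/def2-SVP in the gas phase.

One number remains, and I arrive at it now: a barrier that comes to 27.4 kcal/mol above the separated molecules, in free energy (low modes after Grimme, 1 atm) at ωB97M-V/def2-TZVP//B3LYP-D3(BJ)/def2-SVP in the gas phase. The blind forecast of 22.0 kcal/mol for the barrier in free energy (low modes after Grimme, 1 atm) above the separated molecules at ωB97M-V/def2-TZVP//B3LYP-D3(BJ)/def2-SVP in the gas phase proved 5.4 kcal/mol too low.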